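Notes on the sulfenic acid step, starting at the reactant end, with every bond still as drawn. The two partners are the alkyne `C#CCc1ccc(C(C)=O)cc1` and the sulfenic acid `CSO`, and the step as drawn is `CC(=O)c1ccc(C[C:6]#[CH:8])cc1.C[S:5][OH:2]>>CC(=O)c1ccc(C/[CH:6]=[CH:8]/[S@:5](C)=[O:2])cc1`.

As drawn, from left to right, this step is a syn addition of a sulfenic acid to an alkyne over five centres, giving the vinyl sulfoxide.

Read the left side. In the alkyne a benzene ring carries a ketone group and, across the ring from it, a methylene group. That methylene is joined to C6, and C6 is triple-bonded to the terminal carbon C8, which holds one hydrogen. In the acid a methyl group is on S5, S5 is bonded to O2, and O2 carries H2.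

Now the right side. The former H2 stands on C6, S5 stands on C8, and O2 stays on S5, drawn there with a double bond. So C6-H2 forms, C8-S5 forms and O2-H2 breaks: two bonds form and one breaks. C6-C8 is drawn triple on the left and double on the right. Each alkyne carbon picks up one new partner, the former H2 on C6 and S5 on C8. The methyl group on S5, the methylene on C6 and the hydrogen on C8 stay where they are. Every bond named here touches one of C6, C8, S5, O2 or H2.

Energies next: the level is B3LYP-D3(BJ)/def2-SVP in the gas phase and the energies are given in electronic energy, unless something else is named; a barrier is counted from the complex of the two partners. For the bonds, the charges are IAO charges and the bond orders are of Wiberg's kind, in the IAO basis.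

The labels to keep an eye on are H2, C6, C8, S5 and O2: 2% into the stretch of the path in which the bonds change, the electronic energy at B3LYP-D3(BJ)/def2-SVP in the gas phase stands at 9.2 kcal/mol above the complex of the two partners; C6-H2 is 1.96 Å long (bond order 0.06), C8-S5 is 2.77 Å long (0.08), O2-H2 is 0.99 Å long (0.80).

Where does the transition state lie on that stretch? The transition state comes at 45% of the stretch of the path in which the bonds change.

How high does it stand? The calculation gives a barrier of 19.8 kcal/mol in electronic energy above the complex of the two partners at B3LYP-D3(BJ)/def2-SVP in the gas phase. Beside that goes a barrier of 22.8 kcal/mol in electronic energy above the complex of the two partners at ωB97M-V/def2-TZVP//B3LYP-D3(BJ)/def2-SVP in the gas phase.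

How far have the bonds moved at that saddle point? The three forming and breaking bonds have made 40% of their change in bond order at the transition state, on average: by that measure (under 40% early, over 60% late) it is central; where it lies on the way, in per cent of the stretch, is another measure.

Which of O2-H2 and C6-H2 has come further there? At the transition state, O2-H2 and C6-H2 are about equally far along.

And along the whole stretch, do O2-H2 and C6-H2 change together or one after the other? Along the path O2-H2 and C6-H2 change together.

Then a second look at C6-H2, C8-S5 and O2-H2: 76% into the stretch of the path in which the bonds change, the electronic energy at B3LYP-D3(BJ)/def2-SVP in the gas phase stands at 1.3 kcal/mol above the complex of the two partners; C6-H2 is 1.11 Å long (bond order 0.82), C8-S5 is 2.07 Å long (0.74), O2-H2 is 1.72 Å long (0.10).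

The path goes on beyond the point at 76% of that stretch: the energy there is still 16.5 kcal/mol above the minimum at the product end of the path. The step has a reaction energy in electronic energy between the minima at the two ends of the path at B3LYP-D3(BJ)/def2-SVP in the gas phase that comes to -15.2 kcal/mol. Oxidised sulfur needs a larger basis than def2-SVP. With the geometries unchanged, a better level, ωB97M-V/def2-TZVP, gives this step a reaction energy of -23.9 kcal/mol.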